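Groups at the reacting atoms first, straight off the drawing: `C[C:6]#[N+:4][O-:1].CCS(=O)(=O)[C:8]#[N:3]>>CCS(=O)(=O)[c:8]1[o:1][n:4][c:6](C)[n:3]1`. The step drawn here, read from left to right, is a 1,3-dipolar cycloaddition of a nitrile oxide to a nitrile. The left-hand molecule `C[C:6]#[N+:4][O-:1]` is the nitrile oxide: a methyl group on C6, C6 triple-bonded to N4, and N4 bonded to O1, with a formal plus charge on N4 and a formal minus charge on O1. Its partner `CCS(=O)(=O)[C:8]#[N:3]` is a nitrile with an ethylsulfonyl group on C8: the sulfur, which carries two oxygens and an ethyl group, is bonded directly to C8, and C8 is triple-bonded to N3. N3 is the bare end of that molecule. The product `CCS(=O)(=O)[c:8]1[o:1][n:4][c:6](C)[n:3]1` is one neutral molecule, a five-membered ring running O1, N4, C6, N3, C8 and closing back to O1, with one oxygen and two nitrogens among its ring atoms. Two bonds are new on the product side: C6-N3 forms, joining the carbon end of the nitrile oxide to the nitrile nitrogen, and O1-C8 forms, joining the oxygen end to the nitrile carbon. C6-N4 drops to a double bond, and N3-C8 drops to a double bond. The formal charges on N4 and O1 are gone as well. Both levels are run on one set of geometries, from B3LYP-D3(BJ)/def2-SVP; by reaction energy is meant the difference between the separate, relaxed molecules of the two sides; the comparison is of electronic energies in the gas phase. The reaction energy of this step is -59.0 kcal/mol at B3LYP-D3(BJ)/def2-SVP, -53.4 kcal/mol at B3LYP-D3(BJ)/def2-TZVP, a shift of +5.6 kcal/mol. Over 66 counted steps of this class, the shift has a median of +5.7 kcal/mol, eight of ten from +4.7 kcal/mol to +6.2 kcal/mol; this step, one of those counted, lies inside that span. For a further step of this class, the class's rule gives that step's reaction energy at B3LYP-D3(BJ)/def2-TZVP as the one at B3LYP-D3(BJ)/def2-SVP plus 5.7 kcal/mol, give or take 1.0 kcal/mol (how far that span reaches from its median); that margin is on the change of level alone. On this step: -59.0 kcal/mol plus 5.7 kcal/mol gives -53.3 kcal/mol; the calculation at B3LYP-D3(BJ)/def2-TZVP has -53.4 kcal/mol, 0.1 kcal/mol away, inside the margin.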